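When the alkyne meets the ring, do the ring's carbon-nitrogen bonds start to give way at once, or do the new carbon-carbon bonds have to come first? The step as drawn is `Br[c:4]1nc[cH:6][n:9][n:3]1.Clc1ccccc1C[C:1]#[CH:2]>>Clc1ccccc1C[c:1]1[c:4](Br)nc[cH:6][cH:2]1.[N:9]#[N:3]`. As drawn, from left to right, this step is a Diels-Alder reaction of a triazine or pyridazine with an alkyne in which dinitrogen leaves in the same kinetic step. From the saddle point the path followed at this level leads down to the aromatic ring and dinitrogen and passes the bicyclic adduct's geometry without stopping at a minimum. Partner A is `Br[c:4]1nc[cH:6][n:9][n:3]1`, which bears N3, C4, C6 and N9, and partner B is `[CH:2]#[C:1]Cc1ccccc1Cl`, which bears C1 and C2.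

Read the structures before asking anything else. The ring of partner A has six atoms, with N3 and N9 joined to each other. C4 carries the bromine, and C6 carries a hydrogen. On partner B, C2 is the alkyne end with its hydrogen, and C1 carries the methylene group that leads to the chlorophenyl ring. Two bonds must form, C4-C1 and C6-C2, and two must break, C4-N3 and N9-C6, which sets N3 and N9 free as dinitrogen. The two alkyne ends differ, and so do the two ring carbons. Do the two new bonds grow evenly? And what has happened to the ring bonds meanwhile?

What must be known is where the ring bonds start. The starting ring has a C4-N3 distance of 1.33 Å at the reactant end of the path and an N9-C6 distance of 1.33 Å. The optimised structure then has lengths of 2.37 Å for C4-C1 and 2.03 Å for C6-C2 and 1.37 Å for C4-N3 and 1.39 Å for N9-C6 at the transition state. To follow progress in each bond, note that the charges are IAO charges and the bond orders are of Wiberg's kind, in the IAO basis, at B3LYP-D3(BJ)/def2-SVP. Are the new bonds level with each other? The bond order of C6-C2 at the transition state, 0.41, is larger than that of C4-C1, 0.27. And as a share of the whole way? C4-C1 has covered 20% of the way to its product bond order at the transition state, and C6-C2 has covered 29% of the way to its product bond order. The ring bonds need the same question. C4-N3 has covered 13% of the way to its product bond order, and N9-C6 has covered 18% of the way to its product bond order. That brings back the opening question. Along the path N9-C6 lags behind C6-C2, and along the path C4-N3 lags behind C6-C2. And the two ring bonds relative to each other? Along the path C4-N3 and N9-C6 change together.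

Where on the path does this saddle point lie? The four forming and breaking bonds have made 20% of their change in bond order on average at the transition state, and this is an early transition state. Is there a stop along the way? The path runs in two stages through a single transition state, with no minimum between them.

For what comes next, unless the sentence names something else, read every energy as electronic energy at ωB97M-V/def2-TZVP on geometries from B3LYP-D3(BJ)/def2-SVP in the gas phase and every barrier as measured from the separated molecules. Which partner gives electrons? Two orbital gaps bear on that. The gap from the HOMO of partner A to the LUMO of partner B at B3LYP-D3(BJ)/def2-SVP, 6.3 eV, is larger than the gap from the HOMO of partner B to the LUMO of partner A at B3LYP-D3(BJ)/def2-SVP, 4.2 eV. In the calculation, partner B has given up 0.09 e of charge at the transition state, and partner A has taken up 0.09 e of charge at the transition state. What does it cost to bend each partner into shape? The electronic distortion energy of partner B at B3LYP-D3(BJ)/def2-SVP in the gas phase, 14.5 kcal/mol, is smaller than that of partner A, 21.6 kcal/mol. Their contact brings an electronic interaction energy of -16.6 kcal/mol between the two distorted partners at the transition state at B3LYP-D3(BJ)/def2-SVP in the gas phase.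

How high is the step, then? The calculation gives a 24.1 kcal/mol barrier above the separated molecules, in electronic energy at ωB97M-V/def2-TZVP//B3LYP-D3(BJ)/def2-SVP in the gas phase. Where does it end? The step closes with a -103.5 kcal/mol reaction energy between the separate, relaxed molecules of the two sides, in electronic energy at ωB97M-V/def2-TZVP//B3LYP-D3(BJ)/def2-SVP in the gas phase.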